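In `COc1cccc(C2([S@@H+:4][SiH2-:2])CC2)c1>>COc1cccc(C2([S:4][SiH3:2])CC2)c1` two bonds have to change. Si2-H4 forms and S4-H4 breaks. H4 starts on S4 and ends on Si2, and those two atoms are already joined on the left. S4 carries a formal plus charge on the left and Si2 a formal minus charge; on the right neither atom carries a formal charge. S4 stays on a carbon of the three-membered ring, and the benzene ring with its methoxy group stays on that same carbon.

As drawn, from left to right, this step is a shift of a hydrogen from sulfur to silicon in the Lewis adduct of a silylene with a single thiol molecule, the second half of the insertion into the S-H bond, computed in the gas phase.

I have two things to settle. How high is the saddle point for moving H4? And how does that one number depend on the kind of energy I quote?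

I need a convention before I answer: energies are given in electronic energy at ωB97M-V/def2-TZVP//B3LYP-D3(BJ)/def2-SVP in the gas phase and a barrier is counted from the reactant at its lowest located minimum, unless something else is named. I begin with the plain figure, a barrier of 20.3 kcal/mol at ωB97M-V/def2-TZVP//B3LYP-D3(BJ)/def2-SVP in the gas phase, in electronic energy, above the reactant at its lowest located minimum. That is my anchor. Now I go kind by kind and commit to each one before taking the next.

First I write down a barrier of 18.0 kcal/mol at ωB97M-V/def2-TZVP//B3LYP-D3(BJ)/def2-SVP in the gas phase, in electronic energy with zero-point energy, above the reactant at its lowest located minimum. Then I note a barrier of 17.9 kcal/mol at ωB97M-V/def2-TZVP//B3LYP-D3(BJ)/def2-SVP in the gas phase, in enthalpy, above the reactant at its lowest located minimum. Next I have a barrier of 17.7 kcal/mol at ωB97M-V/def2-TZVP//B3LYP-D3(BJ)/def2-SVP in the gas phase, in free energy (harmonic, 1 atm), above the reactant at its lowest located minimum. I check this step on the geometry level too. At B3LYP-D3(BJ)/def2-SVP in the gas phase, free energy (harmonic, 1 atm) in place of electronic energy lowers the barrier, counted from the reactant at its lowest located minimum, by 2.6 kcal/mol. Low modes come next, and I record a barrier of 17.9 kcal/mol at ωB97M-V/def2-TZVP//B3LYP-D3(BJ)/def2-SVP in the gas phase, in free energy (low modes after Grimme, 1 atm), above the reactant at its lowest located minimum.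

The standard state is my last item. A standard state for dissolved species is the reference concentration at which the free energy of each species is quoted, in place of a reference pressure. Switching the reference, I take a barrier of 17.7 kcal/mol at ωB97M-V/def2-TZVP//B3LYP-D3(BJ)/def2-SVP in the gas phase, in free energy (harmonic, 1 M), above the reactant at its lowest located minimum. With the other treatment of low modes, I take a barrier of 17.9 kcal/mol at ωB97M-V/def2-TZVP//B3LYP-D3(BJ)/def2-SVP in the gas phase, in free energy (low modes after Grimme, 1 M), above the reactant at its lowest located minimum.

Where does the step lead? The path shows a -45.0 kcal/mol reaction energy at B3LYP-D3(BJ)/def2-SVP in the gas phase, in electronic energy, between the minima at the two ends of the path. It also shows a -46.5 kcal/mol reaction energy at ωB97M-V/def2-TZVP//B3LYP-D3(BJ)/def2-SVP in the gas phase, in electronic energy, between the minima at the two ends of the path.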